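`C[CH:7](C)[C@H:2]1[N:8]([C@H:5]([CH2:6][CH2:4][CH2:1]1)[CH2:3]OC(N1CCC(CC1)N1CCCCC1)=O)S(=O)(c1ccc(Cl)cc1)=O`

Piperidine rings and a benzene ring make up this molecule, joined in a line. The first piperidine carries a sulfonyl group on its nitrogen N8, and the sulfur of that group bonds to a benzene ring with chlorine at the para position. From C5 of the same ring, the methylene carbon C3 leads through an oxygen to a carbamate carbonyl, whose nitrogen belongs to a second piperidine. The carbon opposite that nitrogen bonds to the nitrogen of a third piperidine. The whole structure reads `C[CH:7](C)[C@H:2]1[N:8]([C@H:5]([CH2:6][CH2:4][CH2:1]1)[CH2:3]OC(N1CCC(CC1)N1CCCCC1)=O)S(=O)(c1ccc(Cl)cc1)=O`. Both geometries and energies were obtained with the neural network potential OrbMol v2. The ring in motion is C2-C1-C4-C6-C5-N8, the one that bears the sulfonyl group. What happens here is a piperidine ring passing out of its chair. Its carbons C1, C4 and C6 carry only hydrogen. At C2 sits an isopropyl group, attached through its methine carbon C7, and at C5 sits the carbamate arm, attached through C3. Both of these ring carbons are bonded to N8, which places the sulfonyl group between the two substituents. The drawing leaves several matters open. Do C7 and C3 stand axial or equatorial in the starting chair, and is that chair the lower of the two? Which form does the ring reach, and do the bond angles at N8 change on the way? How far does the ring pucker alter at the top, and what does the passage cost in energy? C7 on C2 is axial and C3 on C5 is axial in the starting chair. Whether this chair is the lower of the two was not computed. The two minima are a chair and a twist-boat. The potential aims to copy ωB97M-V with def2-TZVPD. At the top the total of the bond angles around N8 comes to 355°; it is about 355° in the chair and about 355° in the twist-boat. At the top the total pucker of the ring comes to 0.52 Å; it is 0.53 Å in the chair and 0.72 Å in the twist-boat. Gas-phase electronic energy is meant, measured from the starting form. On the way the ring crosses a saddle point 7.3 kcal/mol above the start. The path began from one initial conformer. The end lies at 0.2 kcal/mol against the start, which counts as level. The step stops short of the other chair, which was not calculated.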